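`[H]/N=C(\C[CH:9](C)C)[C:7](=O)[OH:4]`

Bonds to make, C9-C7 and O4-H9; bonds to break, C9-H9 and C7-O4; the reaction as drawn: `[H]/N=C(\C[CH:9](C)C)[C:7](=O)[OH:4]>>[H]/N=C1\C[C:9](C)(C)[C:7]1=O.[OH2:4]`. A carbon-carbon bond forms, a hydrogen-oxygen bond forms, a carbon-hydrogen bond breaks and a carbon-oxygen bond breaks: this pattern the step shares with the other members of its class, steps that start from one molecule, all from two public data sets, all recomputed alike. The class takes in which changing bonds share an atom and leaves out all else in a structure; in size the members go up to 10 non-hydrogen atoms. The reactant is one open-chain molecule, an imino acid. Its imine carbon carries the nitrogen, with that nitrogen's hydrogen, through a double bond, and has two substituents: a carboxylic acid group and a methylene that leads on to C9. C9 is a tertiary carbon: it bears that methylene, two methyl groups and H9, its one hydrogen. C7 is the carboxyl carbon, bonded directly to the imine carbon, with a carbonyl oxygen and the hydroxyl oxygen O4. H9 passes from C9 to O4, and O4 leaves C7, and the two depart with the hydroxyl hydrogen as water. At the saddle point the reacting atoms C9, H9, O4 and C7 form a ring of four atoms. In the organic product the new C9-C7 bond closes an all-carbon ring of four atoms, a cyclobutanone with the imine carbon next to its carbonyl carbon; C7 now bears C9 in place of O4, and C9 is a quaternary carbon. Both barriers are electronic energies in the gas phase, counted from the minimum at the reactant end of the path, on geometries from B3LYP-D3(BJ)/def2-SVP. The barrier of this step: 89.4 kcal/mol at B3LYP/def2-SVP; 87.8 kcal/mol at B3LYP-D3(BJ)/def2-SVP; the move, -1.6 kcal/mol. The class's own record, 37 steps computed alike: a median move of -0.8 kcal/mol, eight of ten from -1.6 kcal/mol to -0.3 kcal/mol: this step lies at the lower edge of that span. What carries over to a next step computed alike is the barrier at B3LYP/def2-SVP plus the class's median, with an allowance of 0.8 kcal/mol, as an estimate of the barrier at B3LYP-D3(BJ)/def2-SVP: of the steps counted, eight of ten or more bear that out. This step's own two misses: 1.6 kcal/mol with nothing added, 0.8 kcal/mol with the median added (88.6 kcal/mol against 87.8 kcal/mol); the second is within the allowance. This step is one of the 37 steps counted.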